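We put on the board what the forecaster saw: `COC(=O)[N:6]=[N+:1]=[N-:3].CN(C)[CH:8]=[CH2:2]>>COC(=O)[N:6]1[N:1]=[N:3][C@H:8](N(C)C)[CH2:2]1`. The forecaster reasoned straight away that the ester group on N6 would pull electron density out of the azide, and that the dimethylamino group on C8 would push density into the alkene.

As drawn, from left to right, this step is a 1,3-dipolar cycloaddition of an azide to an alkene. Partner A is `COC(=O)[N:6]=[N+:1]=[N-:3]`, which bears N1, N3 and N6, and partner B is `[CH2:2]=[CH:8]N(C)C`, which bears C2 and C8. Reading the drawing, we see N6 joined to the methylene carbon C2 in the product and N3 joined to C8, and those are the two new bonds. The product ring holds five atoms: N6, N1, N3, C8 and C2.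

Now we follow the forecaster along. The forecaster expected the methylene carbon C2 to be strongly nucleophilic. It reasoned that the main flow of electrons would run from the alkene into the azide and would concentrate at the N6-C2 contact. The forecaster expected N6-C2 to be well developed at the transition state, while N3-C8 should trail it by a wide margin. The forecaster pictured positive charge gathering on C8, with the lone pair of the dimethylamino group stabilising it. The forecaster reasoned that this stabilisation should keep the barrier down. It expected a cost as well, because the azide would have to bend and the alkene would have to begin to pyramidalize. The forecaster judged the pairing of the amino-bearing carbon with N3 slightly less favourable than the alternative pairing. The forecaster concluded that one figure for the barrier above the separated molecules should capture this balance. The forecaster reasoned that a strongly exothermic step should reach an early transition state before much of the ring had closed.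

Now we turn to the calculation, and we begin with the geometry. The path runs in one stage. The optimised saddle point has an N6-C2 distance of 2.06 Å at the transition state. The forecast of 2.05 Å for N6-C2 turned out 0.01 Å too short, which counts as a hit. The second new bond comes with an N3-C8 distance of 2.27 Å. The forecast of 2.50 Å for N3-C8 turned out 0.23 Å too long. The ring at the other end of the path has an N6-C2 distance of 1.46 Å at the product end of the path and an N3-C8 distance of 1.51 Å.

Next we look at the electrons. The bond orders are of Wiberg's kind, in the IAO basis and the charges are IAO charges, at B3LYP-D3(BJ)/def2-SVP. The saddle point carries N6-C2 with a bond order of 0.37 at the transition state and N3-C8 with a bond order of 0.30. Inside the partners we read N6-N1 with a bond order of 1.31, C2-C8 with a bond order of 1.44 and N1-N3 with a bond order of 2.11. N6-C2 stands at 38% of its change in bond order, and N3-C8 stands at 32% of its change in bond order. The two forming bonds have made 35% of their change in bond order on average. The blind forecast that the transition state would be early holds: the transition state is early.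

Where does the charge go? Partner B has given up 0.23 e of charge at the transition state, and partner A has taken up 0.23 e of charge at the transition state. We look at the frontier orbitals next. Partner B has the HOMO of partner B at -5.3 eV at B3LYP-D3(BJ)/def2-SVP, and partner A has the LUMO of partner A at -1.5 eV at B3LYP-D3(BJ)/def2-SVP. The gap from the HOMO of partner A to the LUMO of partner B at B3LYP-D3(BJ)/def2-SVP, 9.2 eV, is larger than the gap from the HOMO of partner B to the LUMO of partner A at B3LYP-D3(BJ)/def2-SVP, 3.8 eV.

Energies come now. Energies are given in electronic energy at ωB97M-V/def2-TZVP//B3LYP-D3(BJ)/def2-SVP in the gas phase and a barrier is counted from the separated molecules, unless something else is named. We begin with the price of bringing the partners into shape. The electronic distortion energy of partner B at B3LYP-D3(BJ)/def2-SVP in the gas phase, 7.0 kcal/mol, is smaller than that of partner A, 27.9 kcal/mol. Against that stands an electronic interaction energy of -19.1 kcal/mol between the two distorted partners at the transition state at B3LYP-D3(BJ)/def2-SVP in the gas phase. Across the whole step the calculation reaches a -28.5 kcal/mol reaction energy in electronic energy between the separate, relaxed molecules of the two sides at ωB97M-V/def2-TZVP//B3LYP-D3(BJ)/def2-SVP in the gas phase.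

How high is the pass? On the geometries optimised at B3LYP-D3(BJ)/def2-SVP, the saddle point's and those of the minima on both sides, the barrier in electronic energy above the separated molecules in the gas phase comes to 15.7 kcal/mol at B3LYP-D3(BJ)/def2-SVP, 20.4 kcal/mol at B3LYP/6-31G(d), 19.8 kcal/mol at B3LYP-D3(BJ)/def2-TZVP, 22.0 kcal/mol at ωB97X-D/6-311+G(d,p) and 24.3 kcal/mol at ωB97M-V/def2-TZVP. The blind forecast of 14.0 kcal/mol for the barrier in electronic energy above the separated molecules at ωB97M-V/def2-TZVP//B3LYP-D3(BJ)/def2-SVP in the gas phase turned out 10.3 kcal/mol too low.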